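Notes to self on the amino shift in `C=C(N)N=O`. Start at the reactant end, with every bond as drawn: `[O:8]=[N:4][C:9](=[CH2:3])[NH2:7]`. C9 is the hub. It carries the methylene end C3 through a double bond, the amino nitrogen N7 through a single bond, and the nitroso nitrogen N4 through a single bond; N4 is doubly bonded to O8. N7 and N4 are both attached to C9 and have no bond to each other.

The product is `[O-:8][N+:4](=[C:9]=[CH2:3])[NH2:7]`. Now the amino group hangs on N4, and C9 has only two neighbours, C3 and N4, each through a double bond. N4 has a formal positive charge and O8 a formal negative one. Read off the drawings: N7-N4 forms, C9-N7 breaks. N4-O8 drops to a single bond, C9-N4 rises to a double bond. The amino group moves from one atom to the adjacent one, so N7, C9 and N4 make a three-membered ring at the saddle point, while N4-O8 lies outside that ring.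

Questions for the walk along the path. Where does the transition state lie? How do the two bonds to N7 stand there? How high is the barrier? Does the path have one stage or several?

Conventions, said once: energies are given in electronic energy at B3LYP-D3(BJ)/def2-SVP in the gas phase, unless something else is named, and a barrier is counted from the minimum at the reactant end of the path. Also, the charges are IAO charges and the bond orders are of Wiberg's kind, in the IAO basis.

The thing to watch at the opening part of the stretch is the gap between the two nitrogens and the grip of C9 on the amino group: at 25% of the stretch of the path in which the bonds change the electronic energy at B3LYP-D3(BJ)/def2-SVP in the gas phase is 20.3 kcal/mol above the minimum at the reactant end of the path, with N7-N4 at 2.31 Å (bond order 0.09), C9-N7 at 1.42 Å (1.04).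

Next thing to look at is the top itself, where N7 sits between its old partner and its new one. In the calculation, the transition state comes at 70% of the stretch of the path in which the bonds change. For the position, judged by how far the bond changes have come, the transition state is central. Looking at the two bonds to N7 one by one, C9-N7 reaches half of its change at 64% of the stretch of the path in which the bonds change, and N7-N4 reaches half of its change at 70% of that stretch. At the saddle point itself, C9-N7 is further along than N7-N4 at the transition state.

How high is that top? The computed path has a barrier of 88.8 kcal/mol in electronic energy above the minimum at the reactant end of the path at B3LYP-D3(BJ)/def2-SVP in the gas phase. Single points on the same geometries yield a barrier of 93.0 kcal/mol in electronic energy above the minimum at the reactant end of the path at ωB97M-V/def2-TZVP//B3LYP-D3(BJ)/def2-SVP in the gas phase.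

On the number of stages, the path runs in one stage.

What remains is the product side, where the check is whether the amino group still has any hold on C9 and how close it has come to N4: at 98% of the stretch of the path in which the bonds change the electronic energy at B3LYP-D3(BJ)/def2-SVP in the gas phase is 56.0 kcal/mol above the minimum at the reactant end of the path, with N7-N4 at 1.59 Å (bond order 0.81), C9-N7 at 2.18 Å (0.03).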